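`CN(C)C(=O)[C:2]1=[CH:9][C@@H:8](C)[O:6]1>>CN(C)C(=O)[C:2](/[CH:9]=[CH:8]/C)=[O:6]`

`C[C@H:8]1[CH:9]=[C:2](C(=O)C(F)(F)F)[O:6]1>>C/[CH:8]=[CH:9]/[C:2](C(=O)C(F)(F)F)=[O:6]`

The two reactions drawn here belong to one class: read from left to right, each is a four-electron ring opening of a 2H-oxete.

One group separates the two structures: the substituent on C2, a dimethylcarbamoyl group in the dimethylcarbamoyl member and a trifluoroacetyl group in the trifluoroacetyl member. Each reactant is an oxete, a four-membered ring holding one oxygen atom. The ring runs through O6, C2, C9 and C8, with a double bond between C2 and C9. C8 carries a methyl group and a hydrogen, and C9 carries a hydrogen. In both members O6-C8 breaks and the ring opens; no bond forms. In the same step C2-C9 drops to a single bond, C9-C8 rises to a double bond and O6-C2 rises to a double bond. The varied group is bonded through its carbonyl carbon to C2. That atom is an end of both O6-C2 and C2-C9, and it stands next to O6, an end of the breaking bond. The products are open chains in which C2 is a ketone carbon, adjacent to the carbonyl carbon of the varied group. C9-C8 is drawn trans, with the methyl group on C8. The dimethylcarbamoyl member gives a keto amide, the trifluoroacetyl member a diketone.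

Which barrier is the lower is said only for gaps over 1.0 kcal/mol; all barriers here are electronic energies in the gas phase; the energies at both levels rest on the geometries optimised at B3LYP-D3(BJ)/def2-SVP; either member's barrier starts from the reactant at its lowest located minimum.

At M06-2X/def2-TZVP one finds a barrier of 28.1 kcal/mol for the dimethylcarbamoyl member and of 29.4 kcal/mol for the trifluoroacetyl member: the two lie 1.3 kcal/mol apart, and the dimethylcarbamoyl member has the lower barrier.

The dimethylcarbamoyl member comes to a barrier of 25.3 kcal/mol at ωB97M-V/def2-TZVP, the trifluoroacetyl member to one of 26.3 kcal/mol; the gap, 1.0 kcal/mol, is too close to call.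

With the change of level the dimethylcarbamoyl member's barrier moves by -2.8 kcal/mol and the trifluoroacetyl member's by -3.1 kcal/mol; the gap between the two, counted as the trifluoroacetyl member's barrier less the dimethylcarbamoyl member's, changes from +1.3 kcal/mol to +1.0 kcal/mol, by 0.3 kcal/mol.

With 368 pairs of 264 reactions of this class counted, the same change of level moves a barrier by 2.6 kcal/mol in the median and a pair's gap by 0.2 kcal/mol, sizes without sign; eight of ten gaps move by 0.4 kcal/mol or less; where the gap is called at M06-2X/def2-TZVP, in 296 pairs, the order holds at ωB97M-V/def2-TZVP in 288, turns in none and is too close to call in 8; the count takes in this pair too.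

When a further pair of the class is taken up, the gap at ωB97M-V/def2-TZVP is usually found within 0.4 kcal/mol of the gap at M06-2X/def2-TZVP; the barriers themselves move at least twice as far: 2.6 kcal/mol in the median against 0.2 kcal/mol; the 0.4 kcal/mol comes from the spread of the gaps' moves and says nothing of the error of either level.

For this pair the gap's move is 0.3 kcal/mol: within the 0.4 kcal/mol that covers eight cases of ten; and the order that is called at M06-2X/def2-TZVP cannot be called at ωB97M-V/def2-TZVP.

How often such an estimate holds was counted on some computed cases of the class; for further cases it may hold less often.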